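Look at the drawing, `C[BH-:6](C)[O+:1]=[C:7](C)CC1OCCO1>>C[B:6](C)[O:1][C@H:7](C)CC1OCCO1`, and start on the left: boron B6 carries two methyl groups and the hydrogen H6. B6 has a formal negative charge and is bonded to O1, which has a formal positive charge. O1 is double-bonded to C7, and C7 bears a methyl group and a methylene group. That methylene leads to a ring of five atoms, two of them oxygens. On the right, the former H6 sits on C7, and boron and oxygen carry no formal charge. What has to change? H6-C7 forms, B6-H6 breaks, and C7-O1 drops to a single bond. As drawn, from left to right, this step is a hydride shift from boron to carbon in the Lewis adduct of a borane and a carbonyl compound.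

What would you guess from the structures alone? The forecaster reasoned that the positive oxygen made C7 strongly electrophilic. It assumed that the two methyl groups would make the hydride more nucleophilic. It also argued that no two molecules had to come together. The main cost should be the compact geometry of the shift and the partial loss of the carbonyl pi bond. The forecaster expected the step to release a great deal of energy. It reasoned that the new carbon-hydrogen bond and the strengthened boron-oxygen bond would outweigh the bonds lost. Donation from oxygen into the empty orbital on boron should add to that, and the loss of the formal charges should bring further relief.

So how high is the barrier? You need a convention for that: unless something else is named, an energy here is an electronic energy at ωB97M-V/def2-TZVP on geometries from B3LYP-D3(BJ)/def2-SVP in the gas phase, and a barrier is counted from the reactant at its lowest located minimum. The hydride shift comes with a 12.1 kcal/mol barrier in electronic energy above the reactant at its lowest located minimum at ωB97M-V/def2-TZVP//B3LYP-D3(BJ)/def2-SVP in the gas phase. The blind forecast of 8.0 kcal/mol for the barrier in electronic energy above the reactant at its lowest located minimum at ωB97M-V/def2-TZVP//B3LYP-D3(BJ)/def2-SVP in the gas phase lies 4.1 kcal/mol under the calculated value.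

From where else can you count? The reactant end of the path is a starting point of its own, and from there the calculation gives a 12.1 kcal/mol barrier in electronic energy above the minimum at the reactant end of the path at ωB97M-V/def2-TZVP//B3LYP-D3(BJ)/def2-SVP in the gas phase.

Now keep the geometries and vary the method: the barrier in electronic energy above the reactant at its lowest located minimum in the gas phase, always with the saddle point and the minima on both sides as optimised at B3LYP-D3(BJ)/def2-SVP, comes to 13.3 kcal/mol at B3LYP-D3(BJ)/def2-SVP, 13.1 kcal/mol at B3LYP-D3(BJ)/6-31G(d), 11.9 kcal/mol at PBE0-D3(BJ)/def2-SVP, 13.4 kcal/mol at ωB97X-D/def2-SVP and 12.1 kcal/mol at ωB97M-V/def2-TZVP. What does each move amount to against the geometry's own level? First, in electronic energy in the gas phase, the change from B3LYP-D3(BJ)/def2-SVP to B3LYP-D3(BJ)/6-31G(d)//B3LYP-D3(BJ)/def2-SVP moves the barrier, counted from the reactant at its lowest located minimum, by 0.2 kcal/mol, which counts as about the same. Second, in electronic energy in the gas phase, the change from B3LYP-D3(BJ)/def2-SVP to ωB97X-D/def2-SVP//B3LYP-D3(BJ)/def2-SVP moves the barrier, counted from the reactant at its lowest located minimum, by 0.1 kcal/mol, which counts as about the same. Third, in electronic energy in the gas phase, the change from B3LYP-D3(BJ)/def2-SVP to PBE0-D3(BJ)/def2-SVP//B3LYP-D3(BJ)/def2-SVP lowers the barrier, counted from the reactant at its lowest located minimum, by 1.4 kcal/mol.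

What happens once you surround the molecule with a continuum? Going from the gas phase to a conductor-like polarizable continuum model of acetonitrile at B3LYP-D3(BJ)/def2-SVP, in electronic energy, raises the barrier, counted from the reactant at its lowest located minimum, by 1.9 kcal/mol. With the second model of that solvent, going from the gas phase to the SMD (solvation model based on density) continuum model of acetonitrile at B3LYP-D3(BJ)/def2-SVP, in electronic energy, raises the barrier, counted from the reactant at its lowest located minimum, by 2.6 kcal/mol. Finally, going from the gas phase to the SMD (solvation model based on density) continuum model of toluene at B3LYP-D3(BJ)/def2-SVP, in electronic energy, raises the barrier, counted from the reactant at its lowest located minimum, by 1.3 kcal/mol.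

Where does the step lead? This path has a reaction energy of -39.4 kcal/mol in electronic energy between the minima at the two ends of the path at ωB97M-V/def2-TZVP//B3LYP-D3(BJ)/def2-SVP in the gas phase. The geometry's own level yields a reaction energy of -39.1 kcal/mol in electronic energy between the minima at the two ends of the path at B3LYP-D3(BJ)/def2-SVP in the gas phase. The separated molecules show a reaction energy of -41.7 kcal/mol in electronic energy between the separate, relaxed molecules of the two sides at ωB97M-V/def2-TZVP//B3LYP-D3(BJ)/def2-SVP in the gas phase. The blind forecast of -38.0 kcal/mol for the reaction energy in electronic energy between the separate, relaxed molecules of the two sides at ωB97M-V/def2-TZVP//B3LYP-D3(BJ)/def2-SVP in the gas phase lies 3.7 kcal/mol over the calculated value.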